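`Clc1ccccc1-c1cccc[n:8]1.C[C:3](=[O:7])[O:4][OH:9]`

The question is how high the barrier of this oxygen transfer stands, and how that number moves with the kind of energy and the starting point of the count.

N8 is a ring atom of a pyridine, and the ring carbon next to it carries a phenyl ring with a chlorine at its ortho position. O9 is the outer oxygen of the peroxide group. It bears H9 and is bonded to O4, which sits on C3, and C3 also carries the double-bonded O7 and a methyl group. The step as drawn is `Clc1ccccc1-c1cccc[n:8]1.C[C:3](=[O:7])[O:4][OH:9]>>Clc1ccccc1-c1cccc[n+:8]1[O-:9].C[C:3]([OH:7])=[O:4]`. The step drawn here, read from left to right, is an oxidation of a pyridine at nitrogen to its N-oxide by a peracid. N8-O9 and H9-O7 form, while O9-H9 and O9-O4 break. In the drawing, O4-C3 rises to a double bond and C3-O7 drops to a single bond.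

The forecaster expected the ortho-chlorophenyl group beside N8 to hinder the approaching peracid. The chlorine should also make the nitrogen lone pair slightly less available. Both effects should raise the barrier above that of a plain pyridine. The forecaster reasoned that no solvent would support the developing charge separation. The forecaster argued that losing the weak oxygen-oxygen bond should make the step strongly favourable. It reasoned that the charge-separated product would give up some of that stabilisation.

Energies are given in electronic energy at ωB97M-V/def2-TZVP//B3LYP-D3(BJ)/def2-SVP in the gas phase, unless something else is named, and a barrier is counted from the separated molecules. The calculation gives a 21.6 kcal/mol barrier in electronic energy above the separated molecules at ωB97M-V/def2-TZVP//B3LYP-D3(BJ)/def2-SVP in the gas phase. The blind forecast of 18.0 kcal/mol for the barrier in electronic energy above the separated molecules at ωB97M-V/def2-TZVP//B3LYP-D3(BJ)/def2-SVP in the gas phase came out 3.6 kcal/mol too low.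

Zero-point energy is the vibrational energy that a molecule keeps even in its lowest state. With that term included, the step has a 21.2 kcal/mol barrier in electronic energy with zero-point energy above the separated molecules at ωB97M-V/def2-TZVP//B3LYP-D3(BJ)/def2-SVP in the gas phase. Next comes enthalpy, with a 21.4 kcal/mol barrier in enthalpy above the separated molecules at ωB97M-V/def2-TZVP//B3LYP-D3(BJ)/def2-SVP in the gas phase. Free energy in the harmonic treatment brings a 32.3 kcal/mol barrier in free energy (harmonic, 1 atm) above the separated molecules at ωB97M-V/def2-TZVP//B3LYP-D3(BJ)/def2-SVP in the gas phase. The low modes, treated after Grimme, bring a 34.1 kcal/mol barrier in free energy (low modes after Grimme, 1 atm) above the separated molecules at ωB97M-V/def2-TZVP//B3LYP-D3(BJ)/def2-SVP in the gas phase. The other standard state leads to a 30.4 kcal/mol barrier in free energy (harmonic, 1 M) above the separated molecules at ωB97M-V/def2-TZVP//B3LYP-D3(BJ)/def2-SVP in the gas phase and to a 32.3 kcal/mol barrier in free energy (low modes after Grimme, 1 M) above the separated molecules at ωB97M-V/def2-TZVP//B3LYP-D3(BJ)/def2-SVP in the gas phase.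

So far the count began at the separated molecules. The other zero is the complex of the two partners. From there the climb comes out as a 31.4 kcal/mol barrier in electronic energy above the complex of the two partners at ωB97M-V/def2-TZVP//B3LYP-D3(BJ)/def2-SVP in the gas phase. The same saddle point also stands at a 30.4 kcal/mol barrier in free energy (low modes after Grimme, 1 atm) above the complex of the two partners at ωB97M-V/def2-TZVP//B3LYP-D3(BJ)/def2-SVP in the gas phase. The gap between the two zeros can be stated at the level of the geometries too. There, counted from the complex of the two partners the barrier in electronic energy at B3LYP-D3(BJ)/def2-SVP in the gas phase is 14.5 kcal/mol higher than counted from the separated molecules. The depth of the complex is no sharp number here: in a double-zeta basis close partners borrow each other's basis functions, and that lowers both the complex and the transition state by a few kcal/mol against the separated molecules.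

Where does the step lead? The path ends with a -23.7 kcal/mol reaction energy in electronic energy between the minima at the two ends of the path at ωB97M-V/def2-TZVP//B3LYP-D3(BJ)/def2-SVP in the gas phase. The geometry level has a -27.2 kcal/mol reaction energy in electronic energy between the minima at the two ends of the path at B3LYP-D3(BJ)/def2-SVP in the gas phase. The separated molecules give a -20.5 kcal/mol reaction energy in electronic energy between the separate, relaxed molecules of the two sides at ωB97M-V/def2-TZVP//B3LYP-D3(BJ)/def2-SVP in the gas phase. The blind forecast of -40.0 kcal/mol for the reaction energy in electronic energy between the separate, relaxed molecules of the two sides at ωB97M-V/def2-TZVP//B3LYP-D3(BJ)/def2-SVP in the gas phase came out 19.5 kcal/mol too low.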